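`Cl[C:3]([CH:2]=[CH2:9])=[CH2:8].C[C:1]([N+](=O)[O-])=[CH2:4]`

Two new bonds have to be made in this reaction: C9-C4 forms and C8-C1 forms, and each joins a terminal carbon of the diene to a carbon of the alkene. No bond breaks outright. C9-C2, C3-C8 and C4-C1 each drop to a single bond, and C2-C3 rises to a double bond. At the transition state the reacting atoms form a ring of six atoms, and the arrangement is exo.

The diene is `C=CC(=C)Cl`, with the labels `Cl[C:3]([CH:2]=[CH2:9])=[CH2:8]`. It is an open chain of four carbons, C8, C3, C2 and C9 in that order. C8 and C9 are its two methylene ends, C2 carries one hydrogen, and C3 carries the chlorine atom, so the chlorine stands on an inner carbon, directly next to the methylene end C8.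

The alkene is `C=C(C)[N+](=O)[O-]`, with the labels `C[C:1]([N+](=O)[O-])=[CH2:4]`. C4 is its methylene end. C1 carries two substituents and no hydrogen: a methyl group and a nitro group, attached through nitrogen. That nitrogen bears a formal positive charge and one of its oxygens a formal negative charge.

The product is `C[C@@]1([N+](=O)[O-])CCC=C(Cl)C1`, with the labels `C[C@:1]1([N+](=O)[O-])[CH2:8][C:3](Cl)=[CH:2][CH2:9][CH2:4]1`. It contains a six-membered carbon ring, which runs from C1 through C8, C3, C2, C9 and C4 and back to C1. The chlorine atom stays on C3, now a ring carbon of the alkene unit, and C2 keeps its hydrogen. C8, C9 and C4 are ring methylene groups. The methyl and nitro groups both stay on C1, which is now a stereocentre with four carbon or nitrogen neighbours. C8 stands between C1 and C3, so one methylene group separates the carbon bearing the nitro group from the carbon bearing the chlorine.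

This reaction's class has a card, which rests on 39 reactions of our own computing; each is, as drawn, a Diels-Alder reaction, and has a path that joins its two ends; all of them are computed here along the path that puts the dienophile's carbonyl, cyano or nitro group exo (away from the diene's inner carbons) and places the carbon that bears it 1,3 to the diene's substituted carbon on the new ring, and pair a 2-substituted open-chain diene with a 1,1-disubstituted alkene. Energies are electronic energies at ωB97M-V/def2-TZVP//B3LYP-D3(BJ)/def2-SVP in the gas phase; a barrier counts from the separated molecules. Eight of ten barriers of the card lie between 15.8 kcal/mol and 18.5 kcal/mol; the median is 17.6 kcal/mol. The card's test on itself: each member is left out in turn and given the median of the others; the mean absolute error is 1.0 kcal/mol, and 90% of the estimates lie within two kcal/mol. Left out in its turn, this reaction is given 17.6 kcal/mol. The barrier from the calculation itself is 17.9 kcal/mol. That lies inside the span of the card's middle eight tenths. At 0.3 kcal/mol too low, the estimate's miss is smaller than the card's mean error of 1.0 kcal/mol. At the saddle point, C9-C4 measures 1.99 Å to 2.11 Å in eight of ten of the card's reactions, 2.05 Å by the card's estimate and 2.12 Å in the calculation; C8-C1 measures 2.45 Å to 2.64 Å in eight of ten of the card's reactions, 2.55 Å by the card's estimate and 2.44 Å in the calculation. The saddle point is early, judged by how far the bond changes have come.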